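Start with what you can read off the drawing, the groups at the reacting atoms: `COC(=O)CC(C)(C)[C:6]#[CH:7].C[S:3][OH:4]>>COC(=O)CC(C)(C)[C:6](=[CH2:7])[S@@:3](C)=[O:4]`. The step drawn here, read from left to right, is a syn addition of a sulfenic acid to an alkyne over five centres, giving the vinyl sulfoxide. What sits on the alkyne? C7 is its terminal carbon and carries one hydrogen. C6 is its internal carbon, and it is joined to a quaternary carbon with two methyl groups and a methylene group that leads to the methyl ester. And what about the other molecule? S3 bears one methyl group and O4, and O4 bears H4. Which bonds change? You can count two that form, C7-H4 and C6-S3, and one that breaks, O4-H4. C7-C6 is drawn as a triple bond in the alkyne and as a double bond in the product. What is new in the product? C7 is a terminal methylene carbon with two hydrogens, C6 bears the sulfur, and S3 is a stereocentre carrying its methyl group and a double bond to O4. Electronic energies in the gas phase, barriers from the separated molecules; both levels on geometries from B3LYP-D3(BJ)/def2-SVP. This step's barrier reads 13.2 kcal/mol at M06-2X/def2-TZVP and 12.8 kcal/mol at ωB97M-V/def2-TZVP, a move by -0.4 kcal/mol. In its class the 338 steps computed alike have a median move of -0.6 kcal/mol; eight of ten of those steps lie between -1.1 kcal/mol and -0.3 kcal/mol: this step lies inside that span. For a next step computed alike, put the ωB97M-V/def2-TZVP barrier at the M06-2X/def2-TZVP barrier plus the class's median, allowance 0.5 kcal/mol: eight of ten or more of the counted steps lay inside. With no median added, this step's two barriers, 13.2 kcal/mol and 12.8 kcal/mol, are 0.4 kcal/mol apart; the sum comes to 12.6 kcal/mol with the median, 0.2 kcal/mol away: within the allowance. This step is itself among the 338 steps counted.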